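Whatever we draw on the left of this step we draw again on the right: every bond stays in place, every ring keeps its atoms, and each label sits on the same atom at both ends. What moves is a ring about the bond that carries it. For each molecule we list the atoms flanking that bond, pair them as they pass each other, and only then turn to energies. The neural network potential OrbMol v2 produced energies and structures.

We put up `O=C(c1ccc([N+](=O)[O-])o1)N1CCN(c2ncnc3c2c[c:4](Cl)[c:3](-[c:8]2[c:5]([Cl:1])ccc(Cl)[cH:7]2)[cH:6]3)CC1`, compound P, a quinazoline whose pyrimidine ring holds a piperazine, and the piperazine in turn carries a nitrofuran amide. On the benzene ring of the quinazoline, C3 sits between C4 and C6, and it holds a dichlorophenyl ring through C8-C3. Next to the axis of compound P, C7 bears a hydrogen, C5 bears a chlorine, C6 bears a hydrogen and C4 bears a chlorine. In the flat form of compound P C5 lines up with C6, and C7 with C4.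

Next comes `Sc1n[c:10](-[c:13]2ccccc2Cl)[c:15](-[c:14]2[c:9](Cl)ccc[cH:16]2)[nH:12]1`, compound Q, an imidazole with a thiol on the carbon between its ring nitrogens. Its neighbouring carbons C10 and C15 each hold a chlorophenyl ring, and the bond we follow is C15-C14. Of the four atoms beside the axis of compound Q, C9 bears a chlorine, C16 bears a hydrogen, C10 bears an aryl ring and N12 bears a hydrogen. In the flat form of compound Q C10 lines up with C16, and N12 with C9.

Then we add `O=C(NN1CCCCC1)c1c(CNS(=O)(=O)N2CCCC2)[c:22](-[c:20]2ccc(C#Cc3ccc(C(F)(F)F)cc3)s2)[n:21](-[c:24]2[cH:18]cc(Cl)c[c:23]2Cl)[cH:19]1`, compound R, a pyrrole with a piperidinyl carboxamide and a sulfamide arm on its carbons, a thiophene at C22 that runs through an alkyne to a trifluoromethylphenyl ring, and a dichlorophenyl ring on its nitrogen through N21-C24. Here the turning bond starts at a ring nitrogen instead of a ring carbon. Around N21-C24 of compound R, C22 bears an aryl ring, C19 bears a hydrogen, C23 bears a chlorine and C18 bears a hydrogen. In the flat form of compound R C22 lines up with C18, and C19 with C23.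

Each shows a biaryl-type turn through the plane.

With all of these on the board, how do the barriers rank?

The zero is the starting minimum, with gas-phase electronic energy.

We begin with the quinazoline and write down a saddle point 18.9 kcal/mol above the start for compound P.

A single starting conformer stands behind each barrier.

We now follow the dichlorophenyl ring through its climb. The twist of one ring against the other of compound P is about 75° in the form it leaves, 2° at the saddle and about 80° in the form it reaches. Where C5 of compound P passes C6, the nearest approach is Cl1···H6 at 2.19 Å. The end minus the start of compound P is 0.1 kcal/mol, too little to call one the lower.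

The potential approximates ωB97M-V/def2-TZVPD.

We move to the imidazole and find a barrier of 3.8 kcal/mol for compound Q. In the form it leaves the angle between the two ring planes of compound Q is about 45°, at the saddle point 3°, in the form it reaches about 45°. A turn about C10-C13 of compound Q comes with the motion. Where C10 of compound Q passes C16, the nearest approach is C13···H16 at 2.33 Å. The second minimum of compound Q sits 1.2 kcal/mol above the first.

Each molecule has one located transition state here, and more may exist.

On the pyrrole we read a saddle point 13.1 kcal/mol above the start for compound R. The twist of one ring against the other of compound R goes from about 70° in the form it leaves to 4° at the saddle point and to about 80° in the form it reaches. C22-C20 of compound R turns as well on the way. At the saddle point, where C22 of compound R meets C18, C20···H18 is down to 2.13 Å. The end minus the start of compound R is 0.2 kcal/mol, too little to call one the lower.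

All the entries now stand in a column on the board, and we read the order straight down it.

Ranked by rising barrier: compound Q, compound R, compound P.

Out at the edges of the drawings, compound P carries its nitrofuran amide, compound Q its thiol, and compound R its sulfamide arm and its alkyne.

These molecules differ in more than the groups next to the axis.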